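`CN1[C:8](=[O:9])C[CH:1](C)[CH:6]1[OH:3]`

Six atoms make up the ring in which the bonds change at the saddle point: C1, C8, O9, H3, O3 and C6. The reactant `CN1[C:8](=[O:9])C[CH:1](C)[CH:6]1[OH:3]` is a lactam whose nitrogen is joined both to the carbonyl carbon C8 and to the carbinol carbon C6, and C6 is joined in turn to the methyl-bearing carbon C1. The product `CN([C:8]1([OH:9])C[CH:1]1C)[CH:6]=[O:3]` keeps the nitrogen bonded to both C8 and C6. Around the ring of reacting atoms, C6-C1 breaks and C1-C8 forms, so that C1, C8 and the methylene carbon between them become a cyclopropane. The hydroxyl hydrogen changes its oxygen in the same step: O3-H3 breaks and O9-H3 forms. C6-O3 rises to a double bond, which leaves a formyl group on nitrogen, and C8-O9 drops to a single bond, which leaves a hydroxyl group on the new small ring. The whole change is `CN1[C:8](=[O:9])C[CH:1](C)[CH:6]1[OH:3]>>CN([C:8]1([OH:9])C[CH:1]1C)[CH:6]=[O:3]`.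

Two questions are open. How high is the saddle point of such a rearrangement, and how far does the answer depend on the level at which the energy is evaluated? A convention comes before any energy: the level is B3LYP-D3(BJ)/def2-SVP in the gas phase and the energies are given in electronic energy, unless something else is named; a barrier is counted from the minimum at the reactant end of the path. The saddle point and the minima on both sides of it were optimised at that level, and every other level is a single point on those structures. On the geometry's own level the climb comes out as a barrier of 88.1 kcal/mol in electronic energy above the minimum at the reactant end of the path at B3LYP-D3(BJ)/def2-SVP in the gas phase, and the two ends of the path are separated by a 29.3 kcal/mol reaction energy in electronic energy between the minima at the two ends of the path at B3LYP-D3(BJ)/def2-SVP in the gas phase. The next level keeps the name and the basis set and leaves out the dispersion term; the calculation then gives a barrier of 88.9 kcal/mol in electronic energy above the minimum at the reactant end of the path at B3LYP/def2-SVP//B3LYP-D3(BJ)/def2-SVP in the gas phase, beside a 29.1 kcal/mol reaction energy in electronic energy between the minima at the two ends of the path at B3LYP/def2-SVP//B3LYP-D3(BJ)/def2-SVP in the gas phase. Against the starting level, going from B3LYP-D3(BJ)/def2-SVP to B3LYP/def2-SVP//B3LYP-D3(BJ)/def2-SVP, in electronic energy in the gas phase, moves the barrier, counted from the minimum at the reactant end of the path, by 0.8 kcal/mol, which counts as about the same. The remaining level differs in both parts of its name, and here the step has a barrier of 92.8 kcal/mol in electronic energy above the minimum at the reactant end of the path at ωB97M-V/def2-TZVP//B3LYP-D3(BJ)/def2-SVP in the gas phase, along with a 30.3 kcal/mol reaction energy in electronic energy between the minima at the two ends of the path at ωB97M-V/def2-TZVP//B3LYP-D3(BJ)/def2-SVP in the gas phase. As for the shift, going from B3LYP-D3(BJ)/def2-SVP to ωB97M-V/def2-TZVP//B3LYP-D3(BJ)/def2-SVP, in electronic energy in the gas phase, raises the barrier, counted from the minimum at the reactant end of the path, by 4.7 kcal/mol.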